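Before trusting any number, take only what the drawing shows: `Cl[c:8]1nc[cH:2][n:3][n:5]1.C1COC(C[C:6]#[CH:9])O1>>Cl[c:8]1nc[cH:2][cH:9][c:6]1CC1OCCO1.[N:3]#[N:5]`. Partner A is `Cl[c:8]1nc[cH:2][n:3][n:5]1`, which bears C2, N3, N5 and C8, and partner B is `[CH:9]#[C:6]CC1OCCO1`, which bears C6 and C9. In partner A, C8 carries the chlorine atom and C2 carries a hydrogen atom; N5 is bonded to C8, N3 is bonded to C2, and N3 and N5 are bonded to each other in the ring. In partner B, C9 is the alkyne carbon with the hydrogen atom, and C6 carries a methylene group joined to the carbon between the two oxygen atoms of a ring. Two bonds form, C8-C6 and C2-C9, and two break, C8-N5 and N3-C2, and N3 and N5 depart as dinitrogen.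

The step drawn here, read from left to right, is a Diels-Alder reaction of a triazine or pyridazine with an alkyne in which dinitrogen leaves in the same kinetic step. From the saddle point the path followed at this level leads down to the aromatic ring and dinitrogen and passes the bicyclic adduct's geometry without stopping at a minimum.

That leaves plenty to establish. How far has each of the four bonds come at the saddle point? Do the two new bonds keep pace with each other, and does the ring wait before it opens? The optimised structure has lengths of 2.35 Å for C8-C6 and 2.04 Å for C2-C9 and 1.38 Å for C8-N5 and 1.39 Å for N3-C2 at the transition state. For comparison, the two bonds that break begin with C8-N5 at 1.33 Å at the reactant end of the path and N3-C2 at 1.33 Å.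

Lengths are one measure and bond orders are another. Charges are IAO charges and bond orders are Wiberg bond orders in the IAO basis, at B3LYP-D3(BJ)/def2-SVP. How much bonding do the new contacts carry? Here the bond order of C2-C9 at the transition state, 0.41, is larger than that of C8-C6, 0.27. And the ring bonds under threat? In the calculation, the bond order of C8-N5 at the transition state, 1.24, and that of N3-C2, 1.23, are about the same. What of N5-N3, the link that ends up in dinitrogen? The saddle point has a bond order of 1.61 for N5-N3 at the transition state.

Now the sequence. Along the path C2-C9 changes before C8-N5, and along the path N3-C2 lags behind C8-C6. Along the path C8-N5 and N3-C2 change together. The path runs in two stages through a single transition state, with no minimum between them. Where between reactants and product does the saddle point lie? The four forming and breaking bonds have made 20% of their change in bond order on average at the transition state, and the transition state is early.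

Which partner gives up electrons on the way there? Partner B has given up 0.09 e of charge at the transition state. And how do the orbitals of the two partners line up? In the computed levels, the gap from the HOMO of partner A to the LUMO of partner B at B3LYP-D3(BJ)/def2-SVP, 8.0 eV, is larger than the gap from the HOMO of partner B to the LUMO of partner A at B3LYP-D3(BJ)/def2-SVP, 4.4 eV.

Energies need a stated basis. What follows is electronic energy at ωB97M-V/def2-TZVP on geometries from B3LYP-D3(BJ)/def2-SVP in the gas phase, with each barrier counted from the complex of the two partners, wherever nothing else is named. What does it cost to bend each partner into shape? Here the electronic distortion energy of partner B at B3LYP-D3(BJ)/def2-SVP in the gas phase, 13.9 kcal/mol, is smaller than that of partner A, 21.9 kcal/mol. Set beside that cost is an electronic interaction energy of -16.4 kcal/mol between the two distorted partners at the transition state at B3LYP-D3(BJ)/def2-SVP in the gas phase.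

How high is the climb, then? The calculation gives a 29.6 kcal/mol barrier in electronic energy above the complex of the two partners at ωB97M-V/def2-TZVP//B3LYP-D3(BJ)/def2-SVP in the gas phase. And where does the step end? It closes with a reaction energy that comes to -99.9 kcal/mol in electronic energy between the minima at the two ends of the path at ωB97M-V/def2-TZVP//B3LYP-D3(BJ)/def2-SVP in the gas phase.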